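Bonds to make and break in `CCCC[S:6][O:4][CH2:3][C:2]#[CH:7]>>CCCC[S@@:6]([CH:7]=[C:2]=[CH2:3])=[O:4]`: C7-S6 has to form and C3-O4 has to break.

The step drawn here, read from left to right, is a [2,3]-sigmatropic rearrangement of a propargylic sulfenate to an allenyl sulfoxide.

Notes on the reactant. It is an open chain with two neighbours on S6: the end carbon of a straight butyl chain, and O4. O4 links S6 to C3, a methylene carbon with two hydrogens. C3 is joined to C2, and C2 is tied by a triple bond to C7, the terminal alkyne carbon, which carries one hydrogen. So S6 and C7 are the two atoms that have to meet, while O4 stays on S6 and gives up C3.

Three other bonds change their order as drawn. C2-C3 rises to a double bond. C7-C2 drops to a double bond. O4-S6 rises to a double bond.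

At the saddle point the reacting atoms S6, O4, C3, C2 and C7 form a ring of five atoms, with C7-S6 and C3-O4 both among its sides.

The butyl chain takes part in none of these changes and stays on S6 throughout. Hydrogens stay put as well: C3 keeps its two and C7 its one.

New in the product are the C7-S6 bond and the allenyl unit, where C2 has a double bond to each of C7 and C3 and C3 is a terminal methylene. S6 now bears the butyl chain, C7 and a double bond to O4, and it is drawn as a stereocentre with one defined configuration.

Counted from the reactant at its lowest located minimum: electronic energies, gas phase, geometries from B3LYP-D3(BJ)/def2-SVP throughout. Between B3LYP-D3(BJ)/def2-SVP and ωB97M-V/def2-TZVP this step's barrier moves by +0.8 kcal/mol: from 21.7 kcal/mol to 22.5 kcal/mol. The 65 steps of its class computed alike show +1.4 kcal/mol in the median for that change, eight of ten between 0.0 kcal/mol and +2.8 kcal/mol: this step lies inside that span. What to allow for on a next step of this class computed alike: 1.4 kcal/mol around the barrier at B3LYP-D3(BJ)/def2-SVP with the class's median added, as in eight of ten or more of these steps. For this step the sum is 23.1 kcal/mol and the barrier at ωB97M-V/def2-TZVP 22.5 kcal/mol: 0.6 kcal/mol apart, within the allowance; with nothing added the two barriers lie 0.8 kcal/mol apart; this step is itself among the 65 steps counted.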